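Both reactions start from the same azide, `C=CN=[N+]=[N-]`, and both join it to a terminal alkyne. The drawing for the trifluoromethyl member shows what happens: `C=C[N:5]=[N+:2]=[N-:7].FC(F)(F)C[C:6]#[CH:3]>>C=C[n:5]1[n:2][n:7][cH:3][c:6]1CC(F)(F)F`. N5 carries the vinyl group, N7 is the terminal nitrogen of the azide, and N2 stands between them. C3 is the alkyne carbon with the hydrogen, and C6 is the alkyne carbon with the chain. Two bonds form in both reactions, N5-C6 and N7-C3. The product `C=C[n:5]1[n:2][n:7][cH:3][c:6]1CC(F)(F)F` has a five-membered ring. Read round that ring, the atoms run N5, N2, N7, C3, C6, and the chain on C6 stands beside the vinyl group on N5.

What differs between the two reactions? The alkyne alone. The trifluoromethyl member uses `[CH:3]#[C:6]CC(F)(F)F`, and the acetoxymethyl member uses `[CH:3]#[C:6]CCOC(C)=O`. In each, a methylene stands between C6 and the varied group. The varied group sits on that methylene, and none of its own atoms receives a new bond.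

How high is the barrier with each group? Here the level is ωB97M-V/def2-TZVP//B3LYP-D3(BJ)/def2-SVP in the gas phase, energies are told in electronic energy and a barrier is measured from the separated molecules, save where something else is named. In the calculation, going from the trifluoromethyl member to the acetoxymethyl member lowers the barrier in electronic energy above the separated molecules at ωB97M-V/def2-TZVP//B3LYP-D3(BJ)/def2-SVP in the gas phase by 2.2 kcal/mol, from 20.2 kcal/mol to 18.0 kcal/mol.

What, then, of the transition state of each member? The varied group hangs on the chain at C6. The bond to ask about is N5-C6, then N7-C3. For both bonds, one measure serves: by bond order is meant the Wiberg bond order in the IAO basis, at B3LYP-D3(BJ)/def2-SVP. How far has each bond come in the two members, and how evenly do the two change? Set side by side, the two members are about the same in the mean share of their change in bond order that the two forming bonds have made, the share of its change in bond order that N5-C6 has made, the share of its change in bond order that N7-C3 has made and the synchronicity, all at the transition state.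

That leaves the two bonds within a single member. How do N7-C3 and N5-C6 stand to each other in the trifluoromethyl member? At the transition state of the trifluoromethyl member, N7-C3 and N5-C6 are about equally far along.

Where on the path does the saddle point lie? The transition state is early in both members.

Where does the step end? Both reactions arrive at the ring with the chain on C6. On the product side, the reaction energy in electronic energy between the separate, relaxed molecules of the two sides at ωB97M-V/def2-TZVP//B3LYP-D3(BJ)/def2-SVP in the gas phase for the trifluoromethyl member, -71.7 kcal/mol, is higher than that for the acetoxymethyl member, -73.3 kcal/mol.

One further comparison of the two members remains. The barrier in electronic energy above the separated molecules at B3LYP-D3(BJ)/def2-SVP in the gas phase for the trifluoromethyl member, 13.9 kcal/mol, is higher than that for the acetoxymethyl member, 10.7 kcal/mol.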